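Let us begin at the reactant end of the path, where no bond has started to change and you have two molecules in front of you. Take the whole step, with its reacting atoms labelled: `COC(=O)[c:6]1[cH:7][cH:4]oc(=O)[cH:3]1.C[C:5]#[CH:1]>>COC(=O)[C:6]1=[CH:7][C@@H:4]2OC(=O)[C@H:3]1[CH:1]=[C:5]2C`. As drawn, from left to right, this step is a Diels-Alder reaction of a 2-pyrone with an alkyne.

What is each molecule? The first, `COC(=O)c1ccoc(=O)c1`, is a six-membered ring of five carbons and one oxygen, with a carbonyl group on the carbon next to that oxygen. The second, `C#CC`, is propyne: a triple bond with a methyl group at one end and a hydrogen at the other.

Where are the reacting atoms? Start at the ring oxygen and walk away from the carbonyl group: you meet C4, then C7, then C6, then C3, and C3 brings you to the carbonyl carbon. Write the ring with alternating bonds, and C3, C6, C7 and C4 are the four carbons of the diene, with C3 and C4 at its two ends. In the alkyne, C1 is the end that bears the hydrogen and C5 the end that bears the methyl group.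

What sits on these atoms? C6 bears the methyl ester group, and C3, C7 and C4 each bear a hydrogen. C3 stands between C6 and the ring's carbonyl carbon, and C4 stands between C7 and the ring oxygen.

Which bonds change? Two bonds form: C3-C1 and C4-C5. The hydrogen-bearing end of the alkyne goes to the ring carbon next to C6, and the methyl-bearing end goes to the carbon that holds the ring oxygen. No bond breaks as drawn. Inside the ring, C3-C6 drops to a single bond, C7-C4 drops to a single bond, and C6-C7 rises to a double bond, so the ester group ends up on a carbon of that double bond. C1-C5 drops to a double bond, and the methyl group stays on C5.

What stands at the product end? A bridged lactone: C3 and C4 are linked by three bridges of two atoms each, namely C6 and C7, C1 and C5, and the carbonyl carbon with the ring oxygen. C3 and C4 each keep their hydrogen and now carry four single bonds.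

How far a bond has come means the share that it has made of its change in Wiberg bond order between the path's two ends; energies are electronic, at B3LYP-D3(BJ)/def2-SVP, in the gas phase, counted from the complex of the two partners. The barrier comes to 24.4 kcal/mol, the reaction energy to -32.1 kcal/mol. The saddle point has C3-C1 at 2.16 Å (bond order 0.36) and C4-C5 at 2.31 Å (bond order 0.29). On the mean the two forming bonds have come 34% of their way at the saddle point; the 157 steps of its class computed alike show a median of 33%, eight of ten between 31% and 35%: this step lies at the upper edge of that span, within a point of its end. Of these steps the half with a reaction energy of -31.9 kcal/mol or under has its saddle points at a median of 32%, the other half at 34%: in this class the bonds have come less far at the saddle points of the more downhill steps; this step is of the more downhill half. Three classes computed alike, in the order of their median reaction energies, each with that median and with the median of how far the bonds have come at its saddle points: a 1,5-electrocyclisation of a C-vinyl azomethine ylide, 95 steps: -40.9 kcal/mol, 31%; this step's class, 157 steps: -31.9 kcal/mol, 33%; a 1,3-dipolar cycloaddition of a diazo compound to a carbonyl group, 58 steps: -9.7 kcal/mol, 43%. In this step's class the bonds have come within 2 points of the class's median in eight of ten or more of the steps: so much to allow for on a next step of the class; less far the more downhill that next step is.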